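In the reaction `C1COC([CH2:5]/[CH:9]=[CH:1]\[CH:7]=[CH2:2])O1>>C1COC(/[CH:5]=[CH:9]\[CH:1]=[CH:7]/[CH3:2])O1`, the bond to be made is H5-C2 and the bond to be broken is H5-C5. The step drawn here, read from left to right, is a [1,5]-sigmatropic hydrogen shift.

The reactant, `[CH2:2]=[CH:7]/[CH:1]=[CH:9]\[CH2:5]C1OCCO1`, is one molecule with two parts: a saturated five-membered ring and an open chain of five carbon atoms. The ring holds two oxygen atoms and three carbon atoms. Both oxygen atoms are bonded to one ring carbon, which also bears one hydrogen and the chain. The chain is attached through C5, a methylene carbon that carries H5 and a second hydrogen. From C5 it runs through C9, C1 and C7 to C2. C9 and C1 are joined by a double bond, with C5 and C7 cis across it; C1 and C7 are joined by a single bond; C7 and C2 are joined by a double bond, and C2 is a methylene end. The two bonds of H5 thus concern the two end atoms of the chain, C5 and C2. Four carbon-carbon bonds of the chain change their order: C5-C9 rises to a double bond, C9-C1 drops to a single bond, C1-C7 rises to a double bond, and C7-C2 drops to a single bond. The five-membered ring is drawn alike on both sides. In the product, `[CH3:2]/[CH:7]=[CH:1]\[CH:9]=[CH:5]/C1OCCO1`, the two new double bonds are both cis, C5 bears one hydrogen beside the ring, and C2 is a methyl carbon that holds the former H5.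

Counted from the reactant at its lowest located minimum: electronic energies, gas phase, geometries from B3LYP-D3(BJ)/def2-SVP throughout. From M06-2X/def2-TZVP to ωB97M-V/def2-TZVP this step's barrier goes from 41.0 kcal/mol to 41.5 kcal/mol: by +0.5 kcal/mol. The class's own record, 502 steps computed alike: a median move of +0.2 kcal/mol, eight of ten from -0.4 kcal/mol to +1.0 kcal/mol: this step lies inside that span. The class's median move, +0.2 kcal/mol, is small: what counts on a next step of this class computed alike is the allowance: the barrier at M06-2X/def2-TZVP with the median added came within 0.8 kcal/mol of the barrier at ωB97M-V/def2-TZVP in eight of ten or more of these steps. This step's own sum, 41.2 kcal/mol, misses its barrier at ωB97M-V/def2-TZVP by 0.3 kcal/mol: within the allowance.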